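Two bonds have to be made in `C/[CH:2]=[CH:9]/[CH:5]=[CH2:3].c1coc([CH:4]=[O:1])n1>>C[C@H:2]1[CH:9]=[CH:5][CH2:3][O:1][C@H:4]1c1ncco1`: C2-C4 and C3-O1. Nothing has to break outright, yet C4-O1 drops to a single bond, C2-C9 and C5-C3 drop to single bonds, and C9-C5 rises to a double bond. As drawn, from left to right, this step is a hetero-Diels-Alder reaction of a diene with a heterodienophile. The new ring of the product holds six atoms, with the methyl group on C2 and the five-membered ring on C4. The transition state on this path is endo, and its reacting atoms form a ring of six atoms.

A sceptic stops here and asks what one figure for that saddle point is worth. How high is the barrier, and high in what sense? Which kind of energy is meant, and where does the count begin? Those answers have to be fixed before any figure means anything. For what comes next, energies are given in electronic energy at ωB97M-V/def2-TZVP//B3LYP-D3(BJ)/def2-SVP in the gas phase and a barrier is counted from the separated molecules, unless something else is named. On that convention, the calculation finds a barrier of 22.4 kcal/mol at ωB97M-V/def2-TZVP//B3LYP-D3(BJ)/def2-SVP in the gas phase, in electronic energy, above the separated molecules.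

The next question is what the vibrations add. Zero-point energy is the energy of vibration that a molecule keeps even in its lowest vibrational state. With that term included, the saddle point has a barrier of 24.3 kcal/mol at ωB97M-V/def2-TZVP//B3LYP-D3(BJ)/def2-SVP in the gas phase, in electronic energy with zero-point energy, above the separated molecules.

What does the enthalpy say? Counted as enthalpy, the step carries a barrier of 23.4 kcal/mol at ωB97M-V/def2-TZVP//B3LYP-D3(BJ)/def2-SVP in the gas phase, in enthalpy, above the separated molecules.

And what happens once free energy is the measure? In free energy, the step carries a barrier of 37.0 kcal/mol at ωB97M-V/def2-TZVP//B3LYP-D3(BJ)/def2-SVP in the gas phase, in free energy (harmonic, 1 atm), above the separated molecules. How large is that change of kind when it is taken by itself? The barrier, counted from the separated molecules, rises by 14.6 kcal/mol when free energy (harmonic, 1 atm) takes the place of electronic energy at B3LYP-D3(BJ)/def2-SVP in the gas phase.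

Two choices remain open inside free energy: the treatment of the low modes and the standard state. What does each of them do to the figure? With the low modes after Grimme, the saddle point shows a barrier of 37.9 kcal/mol at ωB97M-V/def2-TZVP//B3LYP-D3(BJ)/def2-SVP in the gas phase, in free energy (low modes after Grimme, 1 atm), above the separated molecules. With the other standard state and harmonic modes, the step has a barrier of 35.1 kcal/mol at ωB97M-V/def2-TZVP//B3LYP-D3(BJ)/def2-SVP in the gas phase, in free energy (harmonic, 1 M), above the separated molecules. With both choices made, the figure is a barrier of 36.0 kcal/mol at ωB97M-V/def2-TZVP//B3LYP-D3(BJ)/def2-SVP in the gas phase, in free energy (low modes after Grimme, 1 M), above the separated molecules.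

Where does the step lead once the ring is closed? The step has a reaction energy of -22.5 kcal/mol at ωB97M-V/def2-TZVP//B3LYP-D3(BJ)/def2-SVP in the gas phase, in electronic energy, between the minima at the two ends of the path. The path shows a reaction energy of -17.9 kcal/mol at B3LYP-D3(BJ)/def2-SVP in the gas phase, in electronic energy, between the minima at the two ends of the path.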